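Notes to self on the loss of carbon monoxide from `[O:3]=[CH:8][C:4]1([CH:5]=[O:1])CO1`. Start with what is drawn. C4 is a carbon of the three-membered ether ring and carries no hydrogen. It bears two formyl groups. One is C5 with its hydrogen H5 and its oxygen O1. The other is C8 with its oxygen O3. With labels the reactant is `C1O[C:4]1([CH:8]=[O:3])[CH:5]=[O:1]`, and the products are the enol `C1O/[C:4]1=[CH:8]/[OH:3]` and carbon monoxide `[O+:1]#[C-:5]`.

Reading reactant against products gives the bookkeeping. O3-H5 forms. C5-H5 breaks. C5-C4 breaks. C8-O3 drops to a single bond, C4-C8 rises to a double bond, and C5-O1 rises to a triple bond. The reacting atoms H5, C5, C4, C8 and O3 make a ring of five atoms at the transition state.

What would one guess from the drawings alone? The forecaster reasoned that pulling a hydrogen off a formyl carbon is costly, since that bond was thought to be strong and the acyl fragment left behind should be poorly stabilised until it leaves. The forecaster argued that the enol product, with its double bond on a carbon of the small ring, would be poor in energy and that this should add to the cost. From this it expected a high barrier. The forecaster reasoned that the step would be strongly uphill, so the transition state should look like the products and come late. The forecaster thought that the hydrogen would move onto O3 first, and that the carbanion-like C5 so made would then push out as carbon monoxide. It therefore expected a hydrogen-shift stage and then a fragmentation stage, through one transition state.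

Now along the path. Two conventions before any number: energies are given in electronic energy at B3LYP-D3(BJ)/def2-SVP in the gas phase, unless something else is named, and a barrier is counted from the minimum at the reactant end of the path. Also, by bond order is meant the Wiberg bond order in the IAO basis.

Near the reactant end the thing to check is how close H5 stands to O3 and what the bond from C4 to the leaving formyl carbon looks like: 3% into the stretch of the path in which the bonds change, the electronic energy at B3LYP-D3(BJ)/def2-SVP in the gas phase stands at 19.0 kcal/mol above the minimum at the reactant end of the path; O3-H5 is 1.91 Å long (bond order 0.03), C5-H5 is 1.11 Å long (0.87), C5-C4 is 1.66 Å long (0.84).

Next, go to the top of the profile and look at the same three bonds again, the two bonds to H5 side by side. As to its place, the transition state comes at 42% of the stretch of the path in which the bonds change. There, 42% into the stretch of the path in which the bonds change, the electronic energy at B3LYP-D3(BJ)/def2-SVP in the gas phase stands at 48.2 kcal/mol above the minimum at the reactant end of the path; O3-H5 is 1.23 Å long (bond order 0.40), C5-H5 is 1.38 Å long (0.48), C5-C4 is 1.99 Å long (0.44). For the hydrogen between its two partners, at the transition state, O3-H5 and C5-H5 are about equally far along.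

How high is the climb? The calculation gives a 48.2 kcal/mol barrier in electronic energy above the minimum at the reactant end of the path at B3LYP-D3(BJ)/def2-SVP in the gas phase. On the same geometries the second method gives a 50.7 kcal/mol barrier in electronic energy above the minimum at the reactant end of the path at ωB97M-V/def2-TZVP//B3LYP-D3(BJ)/def2-SVP in the gas phase. On the height: the blind forecast of 58.0 kcal/mol for the barrier in electronic energy above the minimum at the reactant end of the path at B3LYP-D3(BJ)/def2-SVP in the gas phase came out 9.8 kcal/mol too high.

Where the three bonds pass their midpoints can be set side by side: O3-H5 is half changed at 43% of the stretch of the path in which the bonds change, C5-H5 is half changed at 43% of that stretch, and C5-C4 is half changed at 40% of that stretch. On the sequence: the blind forecast that O3-H5 would change before C5-C4 along the path stays open: the calculation does not settle it.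

On the character of the saddle point: the forecast that the transition state would be late does not hold: judged by how far the bond changes have come, the transition state is central.

On how the path is divided: the forecast that the path would run in two stages does not hold: the path runs in one stage.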